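How far along its path does the saddle point of this step lie, and where does the step stand among its like?

Begin at the reactant end of the path, before any bond has started to change. There the chain stands open, and the whole step reads `CC(=O)c1ccc(/[N:8]=[C:5](\C)[N-:1][N+:9]#[C:6]C)cc1>>CC(=O)c1ccc(-[n:8]2[c:6](C)[n:9][n:1][c:5]2C)cc1`. As drawn, from left to right, this step is a ring closure of an N-imidoyl nitrile imine to a 4H-1,2,4-triazole.

The reactant is an open chain on an aryl ring. That ring bears an acetyl group, and para to it stands N8. N8 is joined by a double bond to C5. C5 carries a methyl group and is joined by a single bond to N1. N1 bears a formal negative charge and is bonded to N9, which bears a formal positive charge. N9 is joined by a triple bond to C6, and C6 carries the other methyl group. The chain runs N8, C5, N1, N9, C6, and its two ends are N8 and C6.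

The product is an isomer of the reactant and bears no formal charges. It holds a five-membered ring of three nitrogen atoms and two carbon atoms. The members of that ring run N8, C6, N9, N1, C5 and back to N8.

As drawn, one bond forms and none breaks: C6-N8 is the new bond, and it closes the ring. The other changes lie in the bonds of the chain. N1-C5 rises to a double bond. C5-N8 drops to a single bond. C6-N9 is a triple bond in the reactant and a ring bond in the product. No hydrogen atom moves anywhere in the step.

Now the groups at the reacting atoms. C6, one end of the new bond, bears a methyl group and has N9 as its neighbour. N8, the other end, bears the aryl ring, and the acetyl group stands para to N8 on that ring. C5, the neighbour of N8, bears the remaining methyl group. N1 and N9 carry no substituent in the reactant or in the product.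

How far has C6-N8 come at the saddle point?

Energies are electronic, at B3LYP-D3(BJ)/def2-SVP in the gas phase, counted from the minimum at the reactant end of the path; how far a bond has come means the share made of its change in Wiberg bond order between the path's two ends. 5.4 kcal/mol up to the saddle point, -49.3 kcal/mol from end to end of the path. At the saddle point C6-N8 measures 2.46 Å (bond order 0.17). At the saddle point the forming bond has come 11% of its way; its class, 39 steps computed alike, has a median of 11%, with eight of ten from 10% to 12%: this step lies at that median. Halved at the median of their reaction energies, -50.8 kcal/mol, these steps show a median of 11% at the saddle points of the more downhill half and of 11% in the other half: within a point of each other: in this class the two halves do not part; this step is of the less downhill half. Its class beside two others computed alike, in the order of their median reaction energies; each gives that median and the median of how far the bonds have come at the saddle points: this step's class, 39 steps: -50.8 kcal/mol, 11%; a 1,3-dipolar cycloaddition of a nitrile oxide to a carbonyl group, 72 steps: -27.9 kcal/mol, 30%; a 1,3-silyl shift of an allylsilane, 181 steps: +4.2 kcal/mol, 51%. Within one point of the median of this step's class: there lie eight of ten or more of its steps, and so much a next step of the class has to allow for. On the same geometries the more reliable ωB97M-V/def2-TZVP gives this step a reaction energy of -56.8 kcal/mol. At ωB97M-V/def2-TZVP the median reaction energy for this step's class would be about -59 kcal/mol in place of -50.8 kcal/mol. At ωB97M-V/def2-TZVP the median reaction energy for the 1,3-dipolar cycloaddition of a nitrile oxide to a carbonyl group would be about -38 kcal/mol in place of -27.9 kcal/mol.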